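Which bonds change in `C=C[N:5]=[N+:1]=[N-:6].COC[CH:4]=[CH2:8]>>C=C[N:5]1[N:1]=[N:6][C@H:4](COC)[CH2:8]1`, and how far does the barrier of this step depend on the kind of calculation?

Two bonds have to be made, N5-C8 and N6-C4. N5-N1 drops to a single bond, and C8-C4 drops to a single bond. The step drawn here, read from left to right, is a 1,3-dipolar cycloaddition of an azide to an alkene.

Start with the azide, `C=C[N:5]=[N+:1]=[N-:6]`. Its three nitrogens form a chain in the order N5, N1, N6, with a double bond drawn between each pair of neighbours. The middle atom, N1, carries a formal positive charge, and the outer atom, N6, carries a formal negative charge. N5 bears a vinyl group, and the carbon-carbon double bond of that group stands outside the list of bonds that change.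

Now the alkene, `[CH2:8]=[CH:4]COC`. Its double bond joins C4 and C8. C8 is a methylene end with two hydrogens. C4 bears one hydrogen and a methoxymethyl group, in which a methylene carbon links C4 to the ether oxygen and its methyl group.

As drawn, the atoms pair up this way: N5, the nitrogen with the vinyl group, bonds to the methylene end C8, and the outer nitrogen N6 bonds to C4, the carbon with the substituent. N1-N6 is drawn as a double bond on both sides of the arrow.

The product, `C=C[N:5]1[CH2:8][C@@H:4](COC)[N:6]=[N:1]1`, has a new five-membered ring of three nitrogens and two carbons, and it carries no formal charges. N5 keeps its vinyl group, C8 is now a ring methylene, and C4 is a stereocentre bearing the methoxymethyl group and one hydrogen.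

Counted from the separated molecules: electronic energies, gas phase, geometries from B3LYP-D3(BJ)/def2-SVP throughout. From B3LYP/def2-SVP to B3LYP-D3(BJ)/def2-SVP this step's barrier goes from 19.6 kcal/mol to 13.5 kcal/mol: by -6.1 kcal/mol. Its class, 443 steps computed alike, has a median of -7.8 kcal/mol for that change, with eight of ten from -9.4 kcal/mol to -6.3 kcal/mol: this step lies over the upper end of that span. A next step of this class computed alike: its barrier at B3LYP/def2-SVP plus the class's median, give or take 1.6 kcal/mol, is what to expect at B3LYP-D3(BJ)/def2-SVP: it held in eight of ten or more of these steps. On this step itself 19.6 kcal/mol with the median added gives 11.8 kcal/mol, 1.7 kcal/mol from the 13.5 kcal/mol at B3LYP-D3(BJ)/def2-SVP: outside that allowance.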